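In `COc1ccc([CH2:8][C:6]Cl)cc1>>COc1ccc(/[CH:8]=[CH:6]/Cl)cc1`, the bond H8-C6 forms and the bond H8-C8 breaks. Read from the left, C6 carries the chlorine, is joined to C8 and bears no hydrogen of its own. C8 stands on the benzene ring with the methoxy group and bears two hydrogens, of which H8 is one. On the right, the former H8 stands on C6, C8 bears one hydrogen, and C8-C6 rises to a double bond. The ring and the methoxy group are drawn alike on both sides.

As drawn, from left to right, this step is a 1,2-shift of hydrogen in a singlet carbene.

One saddle point lies between these two structures, and several different numbers, all correct, can be quoted as its barrier. How high is it in bare electronic energy? Where does it stand once zero-point energy, enthalpy and free energy are taken in turn? Does the standard state move it? From which minimum is it counted?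

A convention has to come first: barriers are counted from the reactant at its lowest located minimum; unless something else is named they are given in electronic energy, in the gas phase, at ωB97M-V/def2-TZVP//B3LYP-D3(BJ)/def2-SVP. On that footing the calculation finds a barrier in electronic energy above the reactant at its lowest located minimum at ωB97M-V/def2-TZVP//B3LYP-D3(BJ)/def2-SVP in the gas phase that comes to 6.9 kcal/mol.

The first term to bring in is zero-point energy. Here the saddle point carries a barrier in electronic energy with zero-point energy above the reactant at its lowest located minimum at ωB97M-V/def2-TZVP//B3LYP-D3(BJ)/def2-SVP in the gas phase that comes to 5.1 kcal/mol.

Enthalpy is the next kind of energy. The enthalpy of activation is the enthalpy of the saddle point minus that of the reactant, each with its zero-point and thermal terms included. For this saddle point the calculation arrives at a barrier in enthalpy above the reactant at its lowest located minimum at ωB97M-V/def2-TZVP//B3LYP-D3(BJ)/def2-SVP in the gas phase that comes to 4.8 kcal/mol.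

Free energy comes next, and with it the computed value is a barrier in free energy (harmonic, 1 atm) above the reactant at its lowest located minimum at ωB97M-V/def2-TZVP//B3LYP-D3(BJ)/def2-SVP in the gas phase that comes to 6.3 kcal/mol. Seen from the level of the geometry, going from electronic energy to free energy (harmonic, 1 atm) at B3LYP-D3(BJ)/def2-SVP in the gas phase moves the barrier, counted from the reactant at its lowest located minimum, by 0.6 kcal/mol, which counts as about the same.

A further choice within free energy is the treatment of the low modes. That choice leads to a barrier in free energy (low modes after Grimme, 1 atm) above the reactant at its lowest located minimum at ωB97M-V/def2-TZVP//B3LYP-D3(BJ)/def2-SVP in the gas phase that comes to 5.5 kcal/mol.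

The standard state is the last choice on this line. The other standard state brings a barrier in free energy (harmonic, 1 M) above the reactant at its lowest located minimum at ωB97M-V/def2-TZVP//B3LYP-D3(BJ)/def2-SVP in the gas phase that comes to 6.3 kcal/mol. With the low modes treated as before, the calculation has a barrier in free energy (low modes after Grimme, 1 M) above the reactant at its lowest located minimum at ωB97M-V/def2-TZVP//B3LYP-D3(BJ)/def2-SVP in the gas phase that comes to 5.5 kcal/mol.

The question of the zero remains. All the barriers so far start from one place, and the end of the path itself offers a second zero. There the saddle point stands at a barrier in electronic energy above the minimum at the reactant end of the path at ωB97M-V/def2-TZVP//B3LYP-D3(BJ)/def2-SVP in the gas phase that comes to 6.8 kcal/mol.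

The step ends with a reaction energy of -60.1 kcal/mol in electronic energy between the minima at the two ends of the path at ωB97M-V/def2-TZVP//B3LYP-D3(BJ)/def2-SVP in the gas phase. It also carries a reaction energy of -65.1 kcal/mol in electronic energy between the minima at the two ends of the path at B3LYP-D3(BJ)/def2-SVP in the gas phase.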